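A forecast made ahead of any calculation rests on what the drawing offers. The forecaster had the structures, the bonds that change, the level, the medium and the question; it had no energy, no length and no bond order from the calculation. The drawn step was this: `c1ccc(-c2c[c:4]([O:2][CH2:1][CH:11]=[CH2:8])[cH:5][cH:10][cH:3]2)nc1>>C1=C(c2ccccn2)[CH:3]=[CH:10][C@H:5]([CH2:8][CH:11]=[CH2:1])[C:4]1=[O:2]`. The step drawn here, read from left to right, is a Claisen-type [3,3]-sigmatropic rearrangement of an allyl vinyl or allyl aryl ether, sulfide or amine.

On the left, an allyl chain of C1, C11 and C8 hangs from oxygen O2, and O2 sits on ring carbon C4 of a benzene ring that also bears a pyridine ring. C5 is a ring neighbour of C4, and it stands opposite the carbon that bears the pyridine ring. On the right, C5 is a saturated ring carbon that holds the chain through C8, and C4 is a ketone carbon. Two bonds are marked: C5-C8 forms and O2-C1 breaks. C4-O2 rises to a double bond, C1-C11 rises to a double bond, and C11-C8 drops to a single bond. In the carbon ring, C5-C4 and C5-C10 drop to single bonds, while C10-C3 rises to a double bond. Six atoms, O2, C4, C5, C8, C11 and C1, make up the ring in which the marked bonds change. On this path they lie roughly as in the boat form of cyclohexane, not as in its chair form.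

The forecaster reasoned that the step would have to pay for giving up the benzene ring, and it expected that price to push the barrier up. It also expected the boat shape to add to that cost. For the geometry, the forecaster pictured a six-membered array with both partial bonds long. It expected bond breaking to be somewhat more advanced than bond making, since it judged the carbon-oxygen bond the stronger and the ring carbon reluctant to pyramidalize; the argument from strength is mistaken, as it is a weak bond, not a strong one, that tends to break ahead of bond making. The partial C5-C8 bond should be the longer of the two. Both bonds should be partly changed to comparable degrees, and the forecaster concluded that the transition state would lie in the central region of the path.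

Now to the calculation. The setting, unless another is named: free energy (low modes after Grimme, 1 M), ωB97M-V/def2-TZVP//B3LYP-D3(BJ)/def2-SVP, the gas phase, with a barrier measured from the minimum at the reactant end of the path. The calculation gives a barrier of 42.8 kcal/mol in free energy (low modes after Grimme, 1 M) above the minimum at the reactant end of the path at ωB97M-V/def2-TZVP//B3LYP-D3(BJ)/def2-SVP in the gas phase. The blind forecast of 38.0 kcal/mol for the barrier in free energy (low modes after Grimme, 1 M) above the minimum at the reactant end of the path at ωB97M-V/def2-TZVP//B3LYP-D3(BJ)/def2-SVP in the gas phase came out 4.8 kcal/mol too low. The whole step comes with a reaction energy of 8.4 kcal/mol in free energy (low modes after Grimme, 1 M) between the minima at the two ends of the path at ωB97M-V/def2-TZVP//B3LYP-D3(BJ)/def2-SVP in the gas phase. The path runs in one stage.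

The geometry is the next question. The optimised structure has C5-C8 measuring 2.27 Å at the transition state, on the way to C5-C8 measuring 1.56 Å at the product end of the path. The blind forecast of 2.30 Å for C5-C8 at the transition state came out 0.03 Å too long, which counts as a hit. For the carbon-oxygen bond, the path opens with O2-C1 measuring 1.42 Å at the reactant end of the path and continues to O2-C1 measuring 2.19 Å at the transition state. The forecast of 1.97 Å for O2-C1 came out 0.22 Å too short.

Lengths are one measure of the saddle point, and electron counts are another. The charges are IAO charges and the bond orders are of Wiberg's kind, in the IAO basis, at B3LYP-D3(BJ)/def2-SVP. The two marked bonds carry a bond order of 0.35 for C5-C8 at the transition state and a bond order of 0.25 for O2-C1. Around the reacting ring, the structure has a bond order of 1.46 for C4-O2, a bond order of 1.53 for C1-C11 and a bond order of 1.42 for C11-C8. Inside the carbon ring stand a bond order of 1.17 for C5-C4, a bond order of 1.27 for C5-C10 and a bond order of 1.59 for C10-C3. The oxygen atom carries a charge of -0.33 e on O2 at the reactant end of the path and a charge of -0.46 e on O2 at the transition state. The chain carbon that leaves it shows a charge of -0.04 e on C1 at the reactant end of the path and a charge of -0.16 e on C1 at the transition state.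

How far have the two marked bonds come? C5-C8 stands at 36% of its change in bond order, and O2-C1 stands at 73% of its change in bond order. Bond breaking leads, as forecast, but by more than the guess of comparable degrees of change allowed. The two forming and breaking bonds have made 55% of their change in bond order on average, with a synchronicity of 0.66 at the transition state. The blind forecast that the transition state would be central holds: this is a central transition state.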